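`CO[C:1](=[CH2:6])[O:4][CH2:5]/[CH:9]=[CH:7]/Br`

Six atoms form the ring in which the bonds change: C1, O4, C5, C9, C7 and C6. That ring has to be read off the starting structure, `CO[C:1](=[CH2:6])[O:4][CH2:5]/[CH:9]=[CH:7]/Br`, and there the six atoms are still an open chain. C6 is a methylene end, double-bonded to C1. C1 also carries a methoxy group and is joined to O4. O4 is joined to C5, C5 is joined to C9, and C9 is double-bonded to C7, which carries the bromine.

The two ends of the chain, C6 and C7, are the atoms that close the ring. C6-C7 forms and O4-C5 breaks. C1-O4 rises to a double bond and C5-C9 rises to a double bond, while C6-C1 drops to a single bond and C9-C7 drops to a single bond. Both routes away from the starting structure make these same changes, and a list of bonds gives a sceptic nothing to tell them apart. The routes go by the shape of the ring at the transition state. One is the chair path, ending at `[CH2:5]=[CH:9][C@H:7](Br)[CH2:6][C:1](=[O:4])OC`, and the other is the boat path, ending at `[CH2:5]=[CH:9][C@@H:7](Br)[CH2:6][C:1](=[O:4])OC`. The two products are drawn as mirror images, but the configuration shown at C7 is arbitrary: the starting structure is achiral, so each path gives both enantiomers equally.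

A claim about the progress of a bond needs a named measure: bond orders are Wiberg bond orders in the IAO basis and charges are IAO charges, at B3LYP-D3(BJ)/def2-SVP. Several things are open now. Which bond has moved further at each transition state? How high does each transition state stand above the shared start? Do the two products differ in energy?

Take the chair path. The forming bond and the breaking bond are the pair to compare: has C6-C7 or O4-C5 moved further at the saddle point? At the chair transition state, C6-C7 is less advanced than O4-C5. Now the boat path, with the same pair of bonds and the same question. At the boat transition state, O4-C5 is further along than C6-C7. A careful reader also wants to know where each saddle point stands between the reactant and the product. The transition state is early in both paths.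

The progress of a bond is one matter and the height of a saddle point is another. What has to be known next is the energy of each transition state, counted from one shared zero. Barriers are counted from the reactant at its lowest located minimum; unless something else is named they are given in electronic energy, in the gas phase, at ωB97M-V/def2-TZVP//B3LYP-D3(BJ)/def2-SVP. Setting the two saddle points side by side, from the boat path to the chair path the barrier in electronic energy above the reactant at its lowest located minimum at ωB97M-V/def2-TZVP//B3LYP-D3(BJ)/def2-SVP in the gas phase goes down by 2.8 kcal/mol, from 28.5 kcal/mol to 25.7 kcal/mol. With both barriers named, the chair path is favoured over the boat path, of the paths computed.

A gap between two barriers calls for a look at the two structures that carry it. How evenly do the bonds change at each transition state? The synchronicity at the chair transition state, 0.72, is larger than that at the boat transition state, 0.64. Do the progress of the forming and breaking bonds and the charges on the ring atoms differ as well? The two paths are about the same in the mean share of their change in bond order that the two forming and breaking bonds have made, the charge on C6, the charge on O4, the charge on C5 and the charge on C7, all at the transition state.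

Then the far end of each path: what energy separates the products from the reactant? The reaction energy in electronic energy between the separate, relaxed molecules of the two sides at ωB97M-V/def2-TZVP//B3LYP-D3(BJ)/def2-SVP in the gas phase on the boat path, -37.6 kcal/mol, and that on the chair path, -37.6 kcal/mol, are about the same.

One check remains for a sceptic, on how far the gap hangs on the method. The method behind the geometries supplies a second pair of barriers from the same zero. The barrier in electronic energy above the reactant at its lowest located minimum at B3LYP-D3(BJ)/def2-SVP in the gas phase on the boat path, 23.0 kcal/mol, is higher than that on the chair path, 20.9 kcal/mol.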